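`C[C:7]1=[C:2](C2CCCC2)[CH2:5][C:6](=O)[O:1][CH2:8]1>>C[C:7]([C:2](C1CCCC1)=[CH2:5])=[CH2:8].O=[C:6]=[O:1]`

`CC(=O)O[C:2]1=[C:7](C)[CH2:8][O:1][C:6](=O)[CH2:5]1>>CC(=O)O[C:2]([C:7](C)=[CH2:8])=[CH2:5].O=[C:6]=[O:1]`

One class holds both reactions shown: taken from left to right as drawn, either one is a retro-hetero-Diels-Alder loss of carbon dioxide from a 3,6-dihydro-2-pyranone to a diene.

In the cyclopentyl member and the acetoxy member alike, the left-hand side is one molecule with a six-membered ring of C7, C2, C5, C6, O1 and C8, and the right-hand side is two molecules, carbon dioxide and an open-chain diene. The ring holds a carbon-carbon double bond between C2 and C7, and C6 carries a carbonyl oxygen beside the ring oxygen O1. Two bonds are gone on the right-hand side: C5-C6 breaks and C8-O1 breaks, which opens the ring and leaves C6 with its two oxygen atoms as carbon dioxide. C5-C2 rises to a double bond, C7-C8 rises to a double bond, O1-C6 rises to a double bond, and C2-C7 drops to a single bond. The one group that is changed stands on C2: a cyclopentyl group, bound through a ring carbon, in the cyclopentyl member, and an acetoxy group, bound through an oxygen atom, in the acetoxy member. On the left-hand side C2 is a ring atom next to C5, an atom of the broken C5-C6 bond. On the right-hand side C2 is an inner carbon of the diene. On both sides the group sits directly on an atom whose bonds change.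

One definition serves both members: right-hand side less left-hand side, taken between the separate, relaxed molecules of the two sides; which member has the lower, that is the more negative, reaction energy is said only for differences above 1.0 kcal/mol; the reaction energies compared are electronic ones, for the gas phase; at neither level is a structure relaxed again: reactants and products stand as optimised at B3LYP-D3(BJ)/def2-SVP. At B3LYP-D3(BJ)/def2-SVP, 5.1 kcal/mol is computed as the reaction energy of the cyclopentyl member, 4.3 kcal/mol as that of the acetoxy member; with a difference of 0.8 kcal/mol no lower member is named. For the reaction energy at ωB97M-V/def2-TZVP the calculation returns 4.2 kcal/mol for the cyclopentyl member and 2.9 kcal/mol for the acetoxy member; the two differ by 1.3 kcal/mol, with the acetoxy member the lower. Subtracting the cyclopentyl member's reaction energy from the acetoxy member's gives the energy of a formal exchange: the acetoxy member's reaction forwards, the cyclopentyl member's backwards. From B3LYP-D3(BJ)/def2-SVP to ωB97M-V/def2-TZVP, -0.9 kcal/mol is the shift of the cyclopentyl member's reaction energy and -1.4 kcal/mol that of the acetoxy member's; the difference was -0.8 kcal/mol and becomes -1.3 kcal/mol: a change of 0.5 kcal/mol. The count for this class covers 387 pairs built from 306 reactions: the median shift of a reaction energy is 1.3 kcal/mol in size, the median change of a difference 0.4 kcal/mol; eight in ten differences change by 1.2 kcal/mol or less; ranking is possible at B3LYP-D3(BJ)/def2-SVP for 285 pairs: at ωB97M-V/def2-TZVP the ranking comes out the same in 254, opposite in none, too close to call in 31; this pair is one of the pairs counted for the class. Given a further pair from this class, the difference at ωB97M-V/def2-TZVP can be put equal to the one at B3LYP-D3(BJ)/def2-SVP, a rule that is off by 1.2 kcal/mol or less eight times out of ten; in 254 of the 285 ranked pairs the lower member stays the same; single reaction energies are shifted at least twice as much, 1.3 kcal/mol against 0.4 kcal/mol in the median; what is measured is the change of level, not the error of either level. This pair: a change of 0.5 kcal/mol in the difference, within the 1.2 kcal/mol that covers eight pairs in ten; at B3LYP-D3(BJ)/def2-SVP no lower member can be named, while at ωB97M-V/def2-TZVP the acetoxy member lies lower.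

How often such an estimate holds was counted on some computed cases of the class; for further cases it may hold less often.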